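`Fc1ccc([C@H:1]2[CH:2]=[CH:3][S:7]2)cc1>>Fc1ccc(/[CH:1]=[CH:2]/[CH:3]=[S:7])cc1`

`c1ccc(O[C@H:1]2[CH:2]=[CH:3][S:7]2)cc1>>c1ccc(O/[CH:1]=[CH:2]/[CH:3]=[S:7])cc1`

The two reactions shown share their class: either one, taken from left to right as drawn, is a four-electron ring opening of a 2H-thiete.

Both reactions share one core of four atoms, C1, C2, C3 and S7, and the same bonds of this core change in each. On the left-hand side of each reaction these atoms form a four-membered ring: C1 is bonded to C2 and to S7, S7 is bonded to C3, and a double bond joins C3 and C2. There C1 is a stereocentre, carrying one hydrogen and the varied group. On the right-hand side of each reaction stands an open chain of the same four atoms, running C1, C2, C3, S7, with sulfur at its end. Between the two sides S7-C1 breaks and the ring is lost. C2-C1 rises to a double bond, S7-C3 rises to a double bond, and C3-C2 drops to a single bond. The 4-fluorophenyl member carries a 4-fluorophenyl group, attached through a ring carbon of the benzene ring. The phenoxy member carries in its place a phenoxy group, attached through its oxygen. On both sides of both reactions this group sits directly on C1, an atom whose bonds change.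

Which member has the lower, that is the more negative, reaction energy is said only for differences above 1.0 kcal/mol; reactants and products keep the structures optimised at B3LYP-D3(BJ)/def2-SVP, at whichever level their energy is computed; for both members the reaction energy is taken between the reactant and the product, each at its lowest located minimum, right-hand side less left-hand side; the four reaction energies are electronic energies, computed for the gas phase.

The 4-fluorophenyl member has a reaction energy of -16.5 kcal/mol at B3LYP/def2-SVP, the phenoxy member one of -14.9 kcal/mol: a difference of 1.6 kcal/mol, and the 4-fluorophenyl member lies lower.

At B3LYP-D3(BJ)/def2-SVP the reaction energy of the 4-fluorophenyl member is -14.7 kcal/mol and that of the phenoxy member -14.1 kcal/mol: a difference of 0.6 kcal/mol, too close to call.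

The difference, the phenoxy member's reaction energy less the 4-fluorophenyl member's, is itself a reaction energy: that of a formal exchange, the phenoxy member's reaction run forwards and the 4-fluorophenyl member's run backwards.

On going from B3LYP/def2-SVP to B3LYP-D3(BJ)/def2-SVP the reaction energy of the 4-fluorophenyl member shifts by +1.8 kcal/mol, the one of the phenoxy member by +0.8 kcal/mol: the difference goes from +1.6 kcal/mol to +0.6 kcal/mol, a change of 1.0 kcal/mol.

For this class the count runs over 54 pairs, which draw on 45 reactions: a reaction energy shifts by 1.0 kcal/mol in the median, a difference by 0.5 kcal/mol (sizes only); eight in ten differences change by 0.7 kcal/mol at most; of 37 pairs with a lower member at B3LYP/def2-SVP, that member is still the lower at B3LYP-D3(BJ)/def2-SVP in 36, the other one in none, and the call is too close in 1; this pair was itself counted.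

For one more pair from the class, take the difference as it stands at B3LYP/def2-SVP and use that value at B3LYP-D3(BJ)/def2-SVP: eight pairs out of ten stay within 0.7 kcal/mol; the ranking is kept in 36 of 37 ranked pairs; one reaction energy alone shifts by 1.0 kcal/mol in the median, at least double the 0.5 kcal/mol of a difference; the counts compare one setting with the other and give no verdict on either level.

This pair: a change of 1.0 kcal/mol in the difference, outside the 0.7 kcal/mol that covers eight pairs in ten; and a ranking is possible at B3LYP/def2-SVP (the 4-fluorophenyl member lower) but not at B3LYP-D3(BJ)/def2-SVP.

How often such an estimate holds was counted on some computed cases of the class; for further cases it may hold less often.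

With the geometries unchanged, a better level, ωB97M-V/def2-TZVP, gives reaction energies of -7.1 kcal/mol for the 4-fluorophenyl member and -7.9 kcal/mol for the phenoxy member.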